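Take the two molecules as drawn and look at what sits at their reacting atoms: `ClC=[C:2]=[O:7].CC(C)[CH:3]=[C:1]=O>>CC(C)[C@@H:3]1/[C:2](=C\Cl)[O:7][C:1]1=O`. The step drawn here, read from left to right, is a [2+2] cycloaddition of two ketenes to a 4-alkylidene beta-lactone (the diketene type).

What does the left-hand molecule, `[O:7]=[C:2]=CCl`, carry? Its reacting carbon is C2, and C2 has two double bonds: one to O7 and one to a carbon that bears a chlorine atom and a hydrogen atom. The chlorine therefore stands one carbon away from C2, and C2 itself holds no substituent beyond those two double-bonded neighbours.

And the right-hand molecule, `CC(C)[CH:3]=[C:1]=O`? Here the ketene carbon is C1, with one double bond to C3 and another to an oxygen atom that carries no label. C3 bears one hydrogen atom and the isopropyl group, so this substituent stands directly on a reacting atom.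

Which bonds change? Look at what each molecule offers. From the chlorine-bearing molecule the carbon-oxygen double bond takes part; from the isopropyl-bearing molecule it is the carbon-carbon double bond. Two bonds form between the molecules: C3-C2 forms, and C1-O7 forms. C3-C1 drops to a single bond. C2-O7 drops to a single bond as well.

What is new in the product? A four-membered ring holds C3, C2, O7 and C1 in that order, with O7 as its one oxygen atom. C1 keeps its unlabelled oxygen as a carbonyl group, C2 keeps its double bond to the chlorine-bearing carbon, now outside the ring, and C3 now carries four different groups.

Counted from the separated molecules; in this class two molecules meet at the saddle point; all at B3LYP-D3(BJ)/def2-SVP in the gas phase, the geometries and harmonic frequencies too. Vibrations keep half a quantum each even at absolute zero: the zero-point energy; its change on the way to the saddle point goes into the barrier. The barrier goes from 11.2 kcal/mol in electronic energy to 12.7 kcal/mol with zero-point energy: by +1.5 kcal/mol. 272 reactions of the class are counted: their median correction is +1.3 kcal/mol, and four of five run from +0.8 kcal/mol to +1.9 kcal/mol. What to try on a further reaction of the class: add 1.3 kcal/mol, allow a margin of 0.6 kcal/mol; at least four cases in five stayed inside that. 11.2 kcal/mol plus 1.3 kcal/mol makes 12.5 kcal/mol; computed: 12.7 kcal/mol; the gap, 0.2 kcal/mol, lies inside the margin.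

How often such an estimate holds was counted on some computed cases of the class; for further cases it may hold less often.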